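The reaction `C/[N+:2]([O-:5])=[CH:4]/c1cccc(C#N)c1.N#C[C:7]#[C:1]C#N>>C[N:2]1[O:5][C:1](C#N)=[C:7](C#N)[C@@H:4]1c1cccc(C#N)c1` has two bonds to make, C4-C7 and O5-C1, and none that has to break outright. In the drawing, C4-N2 drops to a single bond, and C7-C1 drops to a double bond from the triple bond of the alkyne. The left-hand partner is a nitrone: N2 carries a methyl group, a formal positive charge, a single bond to O5 and a double bond to C4, while O5 carries a formal negative charge and has no other neighbour. C4 carries one hydrogen and an aryl ring, and that ring bears a cyano group meta to C4. The right-hand partner is dicyanoacetylene, in which C7 and C1 are the two alkyne carbons, each with one cyano group. The two ends of that triple bond are interchangeable as drawn, so the pairing of C4 with C7 and O5 with C1 and the opposite pairing lead to one product. C4, N2 and O5 make a three-atom chain with N2 in the middle, and its two ends, C4 and O5, are the atoms that meet the alkyne carbons. At the saddle point the reacting atoms form a ring of five atoms. In the product the atoms run N2, O5, C1, C7, C4 and back to N2 in a closed ring. N2 there has three single bonds, to the methyl carbon, O5 and C4, and O5 is bonded to N2 and C1, so both formal charges are gone. N2-O5 is drawn single on both sides of the arrow. C4, with hydrogen, the aryl ring, N2 and C7 as four different neighbours, is a stereocentre in the product.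

Each number in a solvent rests on single points at the gas-phase geometries, in electronic energy at B3LYP-D3(BJ)/def2-SVP, and is set against the gas phase; the barrier is counted from the complex of the two partners; up to 0.5 kcal/mol counts as about the same. The calculation gives this step a barrier of 14.0 kcal/mol in the gas phase. The conductor-like model lowers the barrier by 2.0 kcal/mol in acetonitrile and lowers it by 1.0 kcal/mol in toluene. The aryl ring stays attached to C4 on both sides of the arrow. SMD lowers the barrier by 2.5 kcal/mol in acetonitrile and lowers it by 1.0 kcal/mol in toluene. Which of the two continuum models is used, the conductor-like one or SMD, moves the barrier by no more than 0.5 kcal/mol for either solvent. The methyl group stays on N2 on both sides of the arrow, and the two cyano groups stay on C1 and C7. The charges are IAO charges. The labelled atoms are N2, O5 and C4 of the nitrone and C7 and C1 of the alkyne; C4-C7 and O5-C1 are the new bonds, C4-N2 drops to a single bond and C7-C1 drops to a double bond. The labelled atoms bear 0.20 e less charge, whatever its sign, at the transition state than at the reactant end of the path. Take 100 steps computed alike whose labelled atoms bear over 0.10 e less charge, signs aside, at the transition state: acetonitrile in the conductor-like model lowers the barrier in 31 of them, leaves it about the same in 36 and raises it in 33; this step is among the 31 with the lower barrier; in SMD acetonitrile lowers this step's barrier.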